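Notes to self on one step, reading the reactant straight off the drawing: `COC(=O)[C:9]1=[C:11](OC(F)(F)F)[C@@H:6]2[CH:2]=[CH:8][C@H:7]1[CH2:1][CH2:5]2`. C9 carries the methyl ester group, attached through its carbonyl carbon. C11, its partner in the ring double bond, carries the trifluoromethoxy group, attached through oxygen. C11 sits next to C6 and C9 sits next to C7, so each substituted alkene carbon has a bridgehead as its neighbour. C6 and C7 are those two bridgeheads, with one hydrogen each and no other group. Three links join them: C11 and C9, the substituted link; C2 and C8, a second double bond with one hydrogen on each carbon; and C5 and C1, two methylene ends with two hydrogens each and no substituent.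

The whole step with its labels: `COC(=O)[C:9]1=[C:11](OC(F)(F)F)[C@@H:6]2[CH:2]=[CH:8][C@H:7]1[CH2:1][CH2:5]2>>COC(=O)[c:9]1[c:11](OC(F)(F)F)[cH:6][cH:2][cH:8][cH:7]1.[CH2:1]=[CH2:5]`.

As drawn, from left to right, this step is a retro-Diels-Alder loss of an alkene from a bicyclooctadiene to an arene.

Now the account of the bonds. Two bonds break: C6-C5 and C7-C1. Those are the two links from the bridgeheads to the methylene ends. No new bond joins atoms that were apart in the reactant, and every other change sits in a bond already drawn. C1-C5 rises to a double bond, and C1 and C5 leave as ethene. The six-membered ring through C6, C11, C9, C7, C8 and C2 stays whole and becomes the benzene ring of the product. Its bonds C6-C11, C6-C2, C9-C7 and C7-C8 are drawn single in the reactant and gain double-bond character. Its bonds C11-C9 and C8-C2 are drawn double in the reactant and end as ring bonds of the arene. The two other six-membered rings of the bicycle, each of which contains C1 and C5, are gone in the product. The ester group stays on C9 and the trifluoromethoxy group stays on C11, so these two groups end on neighbouring ring carbons. C6, C2, C8 and C7 each keep their one hydrogen and make up the rest of the ring.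

A bond's progress is the share made of its change in Wiberg bond order from end to end of the path; the energies, electronic, in the gas phase, at B3LYP-D3(BJ)/def2-SVP, count from the minimum at the reactant end of the path.

The barrier comes to 29.2 kcal/mol, the reaction energy to -4.3 kcal/mol.

The saddle point in numbers: C6-C5 2.13 Å (bond order 0.45) and C7-C1 2.07 Å (bond order 0.49).

At the saddle point the two breaking bonds have come 51% of their way on the mean; its class, 43 steps computed alike, has a median of 50%, with eight of ten from 49% to 50%: this step lies at the upper edge of that span, within a point of its end.

Of these steps the half with a reaction energy of -10.3 kcal/mol or under has its saddle points at a median of 49%, the other half at 50%: within a point of each other: in this class the two halves do not part; this step is of the less downhill half.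

Three classes computed alike, in the order of their median reaction energies, each with that median and with the median of how far the bonds have come at its saddle points: an allylboration of an aldehyde, 67 steps: -36.4 kcal/mol, 38%; this step's class, 43 steps: -10.3 kcal/mol, 50%; a loss of dinitrogen from a 2,5-disubstituted tetrazole to a nitrile imine, 74 steps: +20.4 kcal/mol, 68%.

On a next step of this step's class allow for one point to either side of the class's median: eight of ten or more of its steps lie within that.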